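Question: for the rearrangement `C=N[CH:9]([OH:6])[CH:4]=[O:5]>>C=N[C:9](=[O:6])[CH2:4][OH:5]`, how high is the barrier, how long are the two bonds to the migrating hydrogen at the saddle point, and where on the way from reactant to product does that saddle point lie?

The forecaster could see the two drawn structures, the list of bonds that change, and the method and medium to be used. It could not see any energy, any distance or any bond order. The reactant `C=N[CH:9]([OH:6])[CH:4]=[O:5]` carries a hydroxyl group and a hydrogen on C9, next to an aldehyde group at C4. In the product `C=N[C:9](=[O:6])[CH2:4][OH:5]` the roles are exchanged. C9-H9 breaks and C4-H9 forms, which moves one hydrogen from carbon to the neighbouring carbon. O6-H6 breaks and O5-H6 forms, which moves the other hydrogen from oxygen to oxygen. C9-O6 rises to a double bond, and C4-O5 drops to a single bond.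

The forecaster pictured both hydrogens moving in one event, H9 as a hydride across the carbon-carbon bond and H6 as a proton between the two oxygens. It reasoned that the hydride would have to bridge two carbons whose distance does not adapt to it. It thought that the proton would have to travel through a small and bent arrangement. The forecaster argued that nothing in a neutral, isolated molecule could separate the two transfers, so the barrier should be costly. It expected the imine group on C9 to help the product and the saddle point somewhat, and it guessed a barrier slightly reduced on that account. The forecaster judged the bonding on the two sides to be almost symmetric and the reaction energy to be close to zero, so it expected a central saddle point. The migrating hydrogen should then be shared almost evenly between C9 and C4, and the forming bond was expected to be only marginally the longer of the two.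

Now to the calculation, beginning with the geometry. In the optimised saddle point the reacting atoms form a ring of six atoms, and the structure has a single imaginary frequency of 938i cm-1. The new bond to carbon appears with a C4-H9 distance of 1.37 Å at the transition state, on its way to a C4-H9 distance of 1.11 Å at the product end of the path. The blind forecast of 1.38 Å for C4-H9 at the transition state is 0.01 Å longer than the calculated value and counts as a hit. The bond that gives up the hydrogen starts from a C9-H9 distance of 1.12 Å at the reactant end of the path and has reached a C9-H9 distance of 1.57 Å at the transition state. On this second distance, the forecast of 1.33 Å for C9-H9 is 0.24 Å shorter than the calculated value. The proton between the oxygens is found with an O6-H6 distance of 1.01 Å and an O5-H6 distance of 1.76 Å.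

How far has each bond come? A word on definitions: by bond order is meant the Wiberg bond order in the IAO basis, by charge the IAO charge, at B3LYP-D3(BJ)/def2-SVP. For the hydrogen on carbon, C9-H9 stands at 67% of its change in bond order at the transition state, and C4-H9 stands at 50% of its change in bond order. For the hydrogen on oxygen, O6-H6 stands at 14% of its change in bond order, and O5-H6 stands at 12% of its change in bond order. The motion along the imaginary mode is divided likewise: C4-H9 makes up 51% of the stretching of the four forming and breaking bonds in the imaginary mode, and C9-H9 makes up 41% of the stretching of the four forming and breaking bonds in the imaginary mode. Along the whole way the path has a single stage, and along the path C9-H9 changes before O6-H6. On average the four forming and breaking bonds stand at 36% of their change in bond order at the transition state. As to the place of the saddle point, the blind forecast that the transition state would be central does not hold: this is an early transition state.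

The energies remain. For these, the level is ωB97M-V/def2-TZVP//B3LYP-D3(BJ)/def2-SVP in the gas phase and the energies are given in electronic energy, unless something else is named; a barrier is counted from the minimum at the reactant end of the path. Between its two ends the path has a -10.6 kcal/mol reaction energy in electronic energy between the minima at the two ends of the path at ωB97M-V/def2-TZVP//B3LYP-D3(BJ)/def2-SVP in the gas phase. At this level the reaction is more downhill than the forecaster's guess of a reaction energy close to zero. The climb to the saddle point is a barrier in electronic energy above the minimum at the reactant end of the path at ωB97M-V/def2-TZVP//B3LYP-D3(BJ)/def2-SVP in the gas phase that comes to 38.5 kcal/mol. Against that number, the blind forecast of 48.0 kcal/mol for the barrier in electronic energy above the minimum at the reactant end of the path at ωB97M-V/def2-TZVP//B3LYP-D3(BJ)/def2-SVP in the gas phase lies 9.5 kcal/mol over the calculated value.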